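`Fc1cc(F)cc([C:5]#[N+:6][S-:1])c1.CC(C)(C)[C:2]#[CH:3]>>CC(C)(C)[c:2]1[c:5](-c2cc(F)cc(F)c2)[n:6][s:1][cH:3]1`

`C[C:5]#[N+:6][S-:1].CC(C)(C)[C:2]#[CH:3]>>CC(C)(C)[c:2]1[c:5](C)[n:6][s:1][cH:3]1`

Taken from left to right as drawn, the one reaction is a 1,3-dipolar cycloaddition of a nitrile sulfide to an alkyne and so is the other.

One change separates the two: the group on C5 is a 3,5-difluorophenyl ring in the 3,5-difluorophenyl member and a methyl group in the methyl member. Each left-hand side holds two molecules. One is the nitrile sulfide, a chain of C5, N6 and S1, with a triple bond between C5 and N6, a formal plus on N6 and a formal minus on S1. The other is the alkyne, the same in both members, with the triple bond C2-C3, a tert-butyl group on C2 and a hydrogen on C3. Each right-hand side holds one molecule, a five-membered ring that runs S1, N6, C5, C2, C3 and back to S1, and the two formal charges are gone. In both members the right-hand side has two bonds that the left-hand side lacks: C5-C2 and S1-C3. Gone from the right are the two triple bonds, C5-N6 and C2-C3; each pair of atoms stays joined, now by a ring bond. The changed group sits directly on C5 on both sides, and C5 is itself an atom whose bonds change. On the left, C5 carries the group and the triple bond to N6; on the right, it is the ring atom between N6 and C2, with the group still attached. In the 3,5-difluorophenyl member, the two fluorines stand on the phenyl ring, off the atoms whose bonds change.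

The structures of reactants and products were optimised once, at B3LYP-D3(BJ)/def2-SVP, and both levels use them; lower means more negative or less positive, and a lower member is named only where the two differ by more than 1.0 kcal/mol; right-hand side less left-hand side, taken between the separate, relaxed molecules of the two sides: that is either member's reaction energy; the four reaction energies are electronic energies, computed for the gas phase.

The reaction energies at M06-2X/def2-TZVP are -75.5 kcal/mol (the 3,5-difluorophenyl member) and -75.5 kcal/mol (the methyl member), one and the same value to the tenth: no lower member is named.

At ωB97M-V/def2-TZVP the reaction energy of the 3,5-difluorophenyl member is -83.3 kcal/mol and that of the methyl member -81.8 kcal/mol: a difference of 1.5 kcal/mol, and the 3,5-difluorophenyl member lies lower.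

On paper, the methyl member's reaction forwards and the 3,5-difluorophenyl member's backwards add up to an exchange, whose energy is the methyl member's reaction energy less the 3,5-difluorophenyl member's.

The step from M06-2X/def2-TZVP to ωB97M-V/def2-TZVP changes the reaction energy of the 3,5-difluorophenyl member by -7.8 kcal/mol and that of the methyl member by -6.3 kcal/mol; the difference between the two changes by 1.5 kcal/mol, from 0.0 kcal/mol to +1.5 kcal/mol.

In this class, where 363 pairs of 281 reactions are counted, a pair's difference changes by a median of 0.2 kcal/mol, against 7.0 kcal/mol for a reaction energy alone, both as sizes; in eight pairs out of ten the change is 0.6 kcal/mol or less; a lower member can be named at M06-2X/def2-TZVP in 195 pairs: at ωB97M-V/def2-TZVP the same member is lower in 185, the other in none, and the call is too close in 10; this pair was itself counted.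

If a further pair from the class is to be judged, take the difference at ωB97M-V/def2-TZVP to be its value at M06-2X/def2-TZVP: within 0.6 kcal/mol of that value eight times out of ten; the ranking is kept in 185 of 195 ranked pairs; for a single reaction energy the median shift is 7.0 kcal/mol, two times the difference's 0.2 kcal/mol or more; the accuracy of either level is not what these counts test.

For this pair the rule is off by 1.5 kcal/mol, a miss outside the 0.6 kcal/mol that covers eight pairs in ten; and a ranking is possible at ωB97M-V/def2-TZVP (the 3,5-difluorophenyl member lower) but not at M06-2X/def2-TZVP.

How often such an estimate holds was counted on some computed cases of the class; for further cases it may hold less often.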